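Which groups sit at the reacting atoms of `COC(=O)[c:4]1nc[cH:6][n:5][n:3]1.c1ccc([C:7]#[CH:9])nc1>>COC(=O)[c:4]1nc[cH:6][cH:9][c:7]1-c1ccccn1.[N:5]#[N:3]`? The ester group sits on C4, a hydrogen on C6, a pyridine ring on C7 and a hydrogen on C9. The step drawn here, read from left to right, is a Diels-Alder reaction of a triazine or pyridazine with an alkyne in which dinitrogen leaves in the same kinetic step. From the saddle point the path followed at this level leads down to the aromatic ring and dinitrogen and passes the bicyclic adduct's geometry without stopping at a minimum.

What are the molecules? On the left you have `COC(=O)c1nccnn1`, a triazine: a six-membered ring of three nitrogens and three carbons, with the ester group on one of the carbons. Beside it stands `C#Cc1ccccn1`, an alkyne with a terminal hydrogen, joined through its other alkyne carbon to a pyridine ring. On the right you find `COC(=O)c1ncccc1-c1ccccn1`, a pyridine ring that carries the ester group and, on the neighbouring ring carbon, a second pyridine ring, and `N#N`, dinitrogen.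

What are the neighbours of the reacting atoms in the triazine? C4 is bonded to N3 and to the ring nitrogen that carries no label, C6 to N5 and to the ring carbon that carries no label, and N3 is bonded to N5.

Which bonds are new on the product side? Two: C4-C7 forms and C6-C9 forms. Which are gone? C4-N3 breaks and N5-C6 breaks. What becomes of N3 and N5? They leave the ring as dinitrogen, joined by a triple bond. And C7-C9? The triple bond of the alkyne is a ring bond of the new pyridine on the product side.

Both levels are run on one set of geometries, from B3LYP-D3(BJ)/def2-SVP; the energies are electronic, in the gas phase; a reaction energy is the difference between the separate, relaxed molecules of the two sides. This step's reaction energy reads -102.8 kcal/mol at B3LYP-D3(BJ)/def2-SVP and -104.9 kcal/mol at ωB97M-V/def2-TZVP; that is a shift of -2.1 kcal/mol. Within the class, over 156 counted steps, the same change of level shifts the reaction energy by -2.1 kcal/mol in the median, by -3.2 kcal/mol to -1.1 kcal/mol in eight of ten; among those counted, this step lies inside that span. Given a further step of the class, the class's rule gives that step's reaction energy at ωB97M-V/def2-TZVP as the one at B3LYP-D3(BJ)/def2-SVP less 2.1 kcal/mol, with a margin of 1.1 kcal/mol, that span's farthest reach from its median; what the margin covers is the shift's spread among the counted steps, not the error of either level. Worked on this step, -102.8 kcal/mol less 2.1 kcal/mol makes -104.9 kcal/mol: the value at ωB97M-V/def2-TZVP, to the tenth.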